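You have two bonds to make in `FC(F)(F)/[CH:3]=[CH:6]/[CH:1]=[CH2:8].O=C1OC[CH:9]=[CH:4]1>>O=C1OC[C@@H:9]2[CH2:8][CH:1]=[CH:6][C@@H:3](C(F)(F)F)[C@H:4]12`: C8-C9 and C3-C4. The step drawn here, read from left to right, is a Diels-Alder reaction. And which bonds have to break? In this drawing no bond breaks outright; the other changes are changes of order.

Start with the diene, `[CH2:8]=[CH:1]/[CH:6]=[CH:3]/C(F)(F)F`. It is an open chain of four carbons in the sequence C3, C6, C1, C8, with one double bond between C3 and C6 and another between C1 and C8. C8 is a methylene end with two hydrogens. C3, at the other end, carries one hydrogen and the trifluoromethyl group.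

Now the partner, `O=C1[CH:4]=[CH:9]CO1`. This is a five-membered ring lactone: the ring holds a carbonyl carbon, an oxygen, a methylene carbon, C9 and C4. The double bond lies between C9 and C4, and each of these two atoms carries one hydrogen. C4 is attached to the carbonyl carbon, and C9 is attached to the ring methylene carbon.

Which end meets which? The methylene end C8 bonds to C9, and C3 bonds to C4, the atom attached to the carbonyl carbon.

What becomes of the double bonds? C6-C3 drops to a single bond, C8-C1 drops to a single bond, and C9-C4 drops to a single bond. C1-C6 rises to a double bond.

The product has a new six-membered carbon ring, fused to the lactone along C9-C4, and C3, C4 and C9 are now drawn as stereocentres. At the saddle point the reacting atoms form a ring of six atoms, and its shape is exo.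

On geometries from B3LYP-D3(BJ)/def2-SVP throughout: electronic energies in the gas phase, with barriers from the separated molecules. The barrier of this step: 16.1 kcal/mol at B3LYP-D3(BJ)/def2-SVP; 23.9 kcal/mol at ωB97M-V/def2-TZVP; the move, +7.8 kcal/mol. Of its class 3,831 steps are computed alike: for them that move has a median of +6.7 kcal/mol, and eight of ten lie between +4.2 kcal/mol and +8.0 kcal/mol: this step lies inside that span. Add the class's median to a barrier at B3LYP-D3(BJ)/def2-SVP: in eight of ten or more of these steps the sum lay within 2.5 kcal/mol of the barrier at ωB97M-V/def2-TZVP; on a next step of the class allow for as much. This step's own sum, 22.8 kcal/mol, misses its barrier at ωB97M-V/def2-TZVP by 1.1 kcal/mol: within the allowance.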